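Take the step as drawn, `CC[C:1]1=[CH:5][CH2:7][C:3](=[O:9])[C@@H:8]1C>>CC/[C:1]([CH:5]=[CH2:7])=[CH:8]/C.[C-:3]#[O+:9]`, and start with the groups on and next to the reacting atoms. The step drawn here, read from left to right, is a cheletropic loss of carbon monoxide from a cyclic ketone to a diene. What is the ketone here? It is `CC[C:1]1=[CH:5][CH2:7][C:3](=[O:9])[C@@H:8]1C`, a five-membered ring of C1, C5, C7, C3 and C8. The carbonyl carbon C3 carries O9 and has two ring neighbours: C7, a methylene carbon, and C8, which bears one hydrogen and a methyl group. C8 is the one stereocentre of the ring. C1 bears an ethyl group; it is joined to C8 on one side and by the ring's double bond to C5 on the other. C5 bears one hydrogen and is bonded to C7. What leaves? C3 with O9, as `[C-:3]#[O+:9]`. Which bonds break? Two: C7-C3 and C8-C3, the two ring bonds at the carbonyl carbon, and the ring is gone with them. What happens among the remaining carbons? C7-C5 rises to a double bond, C1-C8 rises to a double bond, and C5-C1 drops to a single bond. C3-O9 rises to the triple bond of carbon monoxide, drawn with a formal minus charge on C3 and a formal plus charge on O9. You now have `CC/[C:1]([CH:5]=[CH2:7])=[CH:8]/C`, an open chain: C7 is a methylene end, and the methyl group on C8 stands trans to the ethyl group on C1 as drawn. Barriers from the reactant at its lowest located minimum, in electronic energy, in the gas phase, on geometries optimised at B3LYP-D3(BJ)/def2-SVP. 58.4 kcal/mol at B3LYP/def2-SVP, 57.4 kcal/mol at B3LYP-D3(BJ)/def2-SVP: this step's barrier moves by -1.0 kcal/mol between the two. Eight of ten of the 378 steps of its class computed alike show a move between -1.8 kcal/mol and -0.6 kcal/mol, with a median of -1.1 kcal/mol: this step lies inside that span. Add the class's median to a barrier at B3LYP/def2-SVP: in eight of ten or more of these steps the sum lay within 0.7 kcal/mol of the barrier at B3LYP-D3(BJ)/def2-SVP; on a next step of the class allow for as much. This step's own sum, 57.3 kcal/mol, misses its barrier at B3LYP-D3(BJ)/def2-SVP by 0.1 kcal/mol: within the allowance.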